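`c1cc(-c2ccncc2)cc([C:3]2=[CH:9][C:2](=[O:4])[C:1](=[O:10])[O:7]2)c1>>c1cc(-c2ccncc2)cc([C:3]([CH:9]=[C:2]=[O:4])=[O:7])c1.[C-:1]#[O+:10]`

`CCOc1cccc([C:3]2=[CH:9][C:2](=[O:4])[C:1](=[O:10])[O:7]2)c1>>CCOc1cccc([C:3]([CH:9]=[C:2]=[O:4])=[O:7])c1.[C-:1]#[O+:10]`

Taken from left to right as drawn, the one reaction is a loss of carbon monoxide from a furan-2,3-dione to an alpha-oxoketene and so is the other.

The single change between the two structures is one group: the 4-pyridyl member carries a 4-pyridyl group where the ethoxy member carries an ethoxy group, joined through its oxygen. On the left-hand side of each reaction stands one molecule, a five-membered ring with one ring oxygen and an aryl substituent. The ring atoms, in order, are C1, C2, C9, C3 and O7. C1 bears O10 as a carbonyl oxygen, C2 bears O4 in the same way, and C3 bears the aryl ring and is doubly bonded to C9. On the right-hand side of each reaction stand two molecules. One is carbon monoxide, made up of C1 and O10. The other is an open chain in which the aryl ring sits on the ketone carbon C3, C3 is joined to C9, and C9 is joined to the ketene carbon C2, which bears O4. O7-C1 breaks and C1-C2 breaks. O7-C3 rises to a double bond, C2-C9 rises to a double bond, C9-C3 drops to a single bond, and C1-O10 rises to a triple bond. The changed group sits on neither a reacting atom nor a neighbour of one. It stands further off. Its place is on the benzene ring attached to C3, meta to that attachment, on the left-hand side and the right-hand side alike.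

Structures are not part of the comparison: reactants and products are the gas-phase ones in both media; lower means further towards the negative; at 1.0 kcal/mol or less apart, two reaction energies are too close to call; the four reaction energies are electronic energies, computed at B3LYP-D3(BJ)/def2-SVP; either member's reaction energy is a difference between the separate, relaxed molecules of the two sides: right-hand side less left-hand side. The 4-pyridyl member has a reaction energy of 22.0 kcal/mol in the gas phase, the ethoxy member one of 23.8 kcal/mol; the difference comes to 1.8 kcal/mol, and the lower value belongs to the 4-pyridyl member. Taken in a conductor-like polarizable continuum model of acetonitrile, the reaction energy is 23.7 kcal/mol in the 4-pyridyl member's case and 25.1 kcal/mol in the ethoxy member's; the difference comes to 1.4 kcal/mol, and the lower value belongs to the 4-pyridyl member. Run the ethoxy member's reaction forwards and the 4-pyridyl member's backwards, on paper: the energy of that exchange is the ethoxy member's reaction energy less the 4-pyridyl member's. The shifts from the gas phase to the conductor-like model of acetonitrile are +1.7 kcal/mol (the 4-pyridyl member) and +1.3 kcal/mol (the ethoxy member): the difference goes from +1.8 kcal/mol to +1.4 kcal/mol, a change of 0.4 kcal/mol. For 341 pairs from 235 reactions of the class, a reaction energy shifts by 1.7 kcal/mol in the median, a difference by 0.4 kcal/mol (sizes only); eight in ten differences change by 1.0 kcal/mol at most; a lower member is named in the gas phase in 196 pairs; in the conductor-like model of acetonitrile that member stays lower in 185, gives way in 1, and the call is too close in 10; this pair was itself counted. On a further pair from this class, estimate the difference in the conductor-like model of acetonitrile by the one in the gas phase; eight times out of ten the two lie within 1.0 kcal/mol; in 185 of the 196 ranked pairs the lower member stays the same; for a single reaction energy the median shift is 1.7 kcal/mol, two times the difference's 0.4 kcal/mol or more; agreement between the two settings is counted; the accuracy of the continuum model is a separate matter. Held against that rule, this pair's difference changes by 0.4 kcal/mol, within the rule's 1.0 kcal/mol; the 4-pyridyl member stays the lower member, in the gas phase and in the conductor-like model of acetonitrile.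

How often such an estimate holds was counted on some computed cases of the class; for further cases it may hold less often.

With the geometries unchanged, a better level, ωB97M-V/def2-TZVP, gives gas-phase reaction energies of +14.0 kcal/mol for the 4-pyridyl member and +16.0 kcal/mol for the ethoxy member.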